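Both paths start from the same two molecules, the diene `[CH2:4]=[CH:7][C:1](=[CH2:6])CC` and the other molecule `[CH:8]#[C:2]C#N`. In the diene, C1 carries the ethyl group and is bonded to C6 and C7, and the two methylene ends are C4 and C6. In the other molecule, a triple bond joins C2, which carries the cyano group, to C8, which carries a hydrogen.

Much of the change is shared. On either path two bonds form between the diene ends and the carbons of the triple bond, and a new ring of six carbon atoms closes. C7-C1 rises to a double bond, C4-C7 and C1-C6 drop to single bonds, and C8-C2 drops from a triple to a double bond. The ethyl group stays on C1 and the cyano group stays on C2. At the transition state of each path, the reacting atoms form a ring of six atoms.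

The fork lies in which end meets which carbon. The meta path is drawn as `CC[C:1]([CH:7]=[CH2:4])=[CH2:6].N#C[C:2]#[CH:8]>>CC[C:1]1=[CH:7][CH2:4][CH:8]=[C:2](C#N)[CH2:6]1`. Here C4-C8 and C6-C2 form, and in the product C6 alone lies between C1 and C2. The para path is drawn as `CC[C:1]([CH:7]=[CH2:4])=[CH2:6].N#C[C:2]#[CH:8]>>CC[C:1]1=[CH:7][CH2:4][C:2](C#N)=[CH:8][CH2:6]1`. Here C4-C2 and C6-C8 form, and in the product two ring atoms lie between C1 and C2 on either side of the ring. Two questions are open. How far have the new bonds come at each transition state, and how high is each barrier?

The new bonds come first, and they need a measure: by bond order is meant the Wiberg bond order in the IAO basis, at B3LYP-D3(BJ)/def2-SVP. On the meta path, C8, the carbon with the hydrogen, meets C4, the methylene end beside C7, while C2 meets C6, the methylene end beside C1. In the optimised structure, C4-C8 stands at 34% of its change in bond order at the meta transition state, and C6-C2 stands at 20% of its change in bond order.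

On the para path the partners are exchanged: C2 meets C4, and C8 meets C6. The computed saddle point has this picture: C4-C2 stands at 18% of its change in bond order at the para transition state, and C6-C8 stands at 37% of its change in bond order.

Next comes the height of each transition state. For the energies that enter from here on, here the level is ωB97M-V/def2-TZVP//B3LYP-D3(BJ)/def2-SVP in the gas phase, energies are told in electronic energy and a barrier is measured from the separated molecules, save where something else is named. The two paths can now be set beside each other: the barrier in electronic energy above the separated molecules at ωB97M-V/def2-TZVP//B3LYP-D3(BJ)/def2-SVP in the gas phase on the meta path, 19.0 kcal/mol, and that on the para path, 19.2 kcal/mol, are about the same. Put as a gap, the barrier in electronic energy above the separated molecules at ωB97M-V/def2-TZVP//B3LYP-D3(BJ)/def2-SVP in the gas phase of the para path and that of the meta path lie 0.2 kcal/mol apart, which counts as about the same. On the verdict, the meta path and the para path lie too close to name a winner.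

And the two products, measured against the starting molecules? The reaction energy in electronic energy between the separate, relaxed molecules of the two sides at ωB97M-V/def2-TZVP//B3LYP-D3(BJ)/def2-SVP in the gas phase on the meta path, -69.2 kcal/mol, and that on the para path, -69.2 kcal/mol, are about the same.

What, then, sets the two transition states apart? One question is where they stand on the way from the starting molecules to the product. In the calculation, the transition state is early in both paths.

How far have the forming bonds come on average at each saddle point? The mean share of their change in bond order that the two forming bonds have made at the meta transition state, 27%, and that at the para transition state, 28%, are about the same.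

How evenly do the two forming bonds share the change at each saddle point? The synchronicity at the meta transition state, 0.72, is larger than that at the para transition state, 0.66.

Which of the two para bonds has come further? For this path the answer is plain: at the para transition state, C6-C8 is further along than C4-C2.

One further look goes to the method that produced the geometries. The barrier in electronic energy above the separated molecules at B3LYP-D3(BJ)/def2-SVP in the gas phase on the meta path, 12.6 kcal/mol, and that on the para path, 12.4 kcal/mol, are about the same.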